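Two bonds have to form and two have to break in `C[CH2:8][OH:4].CC(=O)OC[C:6](C1CC1)=[O:3]>>C[CH:8]=[O:4].CC(=O)OC[C@@H:6](C1CC1)[OH:3]`: H8-C6 and H4-O3 form, H8-C8 and O4-H4 break. As drawn, from left to right, this step is an uncatalysed transfer of two hydrogens from an alcohol to a carbonyl group.

Follow the atoms one at a time. H8 leaves C8 and ends on C6, while H4 leaves O4 and ends on O3. What does that do to the atoms left behind? C8-O4 rises to a double bond, and C6-O3 drops to a single bond. Look at what else stands on C6: a three-membered carbon ring on one side, and on the other a methylene carbon that carries the ester oxygen. Neither group gains or loses a bond in the drawing.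

So you have two hydrogens passing from one molecule to the other, and the open questions are plain. How high is the barrier for this exchange? What is the reaction energy? And how far apart do those numbers lie from one level of theory to the next?

You need to know where the structures come from. The saddle point and the minima on both sides were optimised at B3LYP-D3(BJ)/def2-SVP, and every other level you meet today is a single point on those geometries. One convention before any energy: the setting, unless another is named: electronic energy, B3LYP-D3(BJ)/def2-SVP, the gas phase, with a barrier measured from the separated molecules.

The calculation arrives at a 19.7 kcal/mol barrier above the separated molecules, in electronic energy at B3LYP-D3(BJ)/def2-SVP in the gas phase. Beside it stands a reaction energy that comes to 1.7 kcal/mol between the separate, relaxed molecules of the two sides, in electronic energy at B3LYP-D3(BJ)/def2-SVP in the gas phase.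

Now keep those structures and change the basis set alone. What does B3LYP-D3(BJ)/6-31G(d) make of them? It yields a 23.3 kcal/mol barrier above the separated molecules, in electronic energy at B3LYP-D3(BJ)/6-31G(d)//B3LYP-D3(BJ)/def2-SVP in the gas phase. For the two sides of the equation you get a reaction energy that comes to 2.7 kcal/mol between the separate, relaxed molecules of the two sides, in electronic energy at B3LYP-D3(BJ)/6-31G(d)//B3LYP-D3(BJ)/def2-SVP in the gas phase. And the shift? In electronic energy in the gas phase, the change from B3LYP-D3(BJ)/def2-SVP to B3LYP-D3(BJ)/6-31G(d)//B3LYP-D3(BJ)/def2-SVP raises the barrier, counted from the separated molecules, by 3.6 kcal/mol.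

Take the next basis set, B3LYP-D3(BJ)/def2-TZVP. Here you read a 26.2 kcal/mol barrier above the separated molecules, in electronic energy at B3LYP-D3(BJ)/def2-TZVP//B3LYP-D3(BJ)/def2-SVP in the gas phase. The two sides stand at a reaction energy that comes to 3.6 kcal/mol between the separate, relaxed molecules of the two sides, in electronic energy at B3LYP-D3(BJ)/def2-TZVP//B3LYP-D3(BJ)/def2-SVP in the gas phase. What is the shift this time? In electronic energy in the gas phase, the change from B3LYP-D3(BJ)/def2-SVP to B3LYP-D3(BJ)/def2-TZVP//B3LYP-D3(BJ)/def2-SVP raises the barrier, counted from the separated molecules, by 6.5 kcal/mol.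

Now keep that basis set and change the functional, one at a time. With PBE0-D3(BJ)/def2-TZVP the calculation has a 23.1 kcal/mol barrier above the separated molecules, in electronic energy at PBE0-D3(BJ)/def2-TZVP//B3LYP-D3(BJ)/def2-SVP in the gas phase. Its companion is a reaction energy that comes to 3.5 kcal/mol between the separate, relaxed molecules of the two sides, in electronic energy at PBE0-D3(BJ)/def2-TZVP//B3LYP-D3(BJ)/def2-SVP in the gas phase. The shift comes next: in electronic energy in the gas phase, the change from B3LYP-D3(BJ)/def2-SVP to PBE0-D3(BJ)/def2-TZVP//B3LYP-D3(BJ)/def2-SVP raises the barrier, counted from the separated molecules, by 3.4 kcal/mol.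

What about M06-2X/def2-TZVP? You find a 28.4 kcal/mol barrier above the separated molecules, in electronic energy at M06-2X/def2-TZVP//B3LYP-D3(BJ)/def2-SVP in the gas phase. Next to that stands a reaction energy that comes to 3.1 kcal/mol between the separate, relaxed molecules of the two sides, in electronic energy at M06-2X/def2-TZVP//B3LYP-D3(BJ)/def2-SVP in the gas phase. Once again, the shift: in electronic energy in the gas phase, the change from B3LYP-D3(BJ)/def2-SVP to M06-2X/def2-TZVP//B3LYP-D3(BJ)/def2-SVP raises the barrier, counted from the separated molecules, by 8.7 kcal/mol.

One level remains, ωB97X-D/def2-TZVP. On the same structures it yields a 28.4 kcal/mol barrier above the separated molecules, in electronic energy at ωB97X-D/def2-TZVP//B3LYP-D3(BJ)/def2-SVP in the gas phase. For the two sides you have a reaction energy that comes to 3.2 kcal/mol between the separate, relaxed molecules of the two sides, in electronic energy at ωB97X-D/def2-TZVP//B3LYP-D3(BJ)/def2-SVP in the gas phase. And the last shift? In electronic energy in the gas phase, the change from B3LYP-D3(BJ)/def2-SVP to ωB97X-D/def2-TZVP//B3LYP-D3(BJ)/def2-SVP raises the barrier, counted from the separated molecules, by 8.7 kcal/mol.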